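On seeing the structures, the forecaster thought of a singlet carbene adding across a carbon-carbon double bond in one concerted but uneven event. The drawn structures set the task. Partner A is `[Br:6][C:3][Br:2]`, which bears Br2, C3 and Br6, and partner B is `[CH2:9]=[C:4]1CCOC1=O`, which bears C4 and C9. In partner B the double bond C9-C4 stands outside a five-membered lactone ring. C4 is a ring atom next to the carbonyl carbon, and C9 is a terminal methylene carbon. The bonds C3-C9 and C3-C4 form, so a three-membered ring closes that shares the single atom C4 with the lactone, and both bromine atoms stay on C3 in the product `O=C1OCC[C@]12CC2(Br)Br`.

The forecaster reasoned that the two bromine atoms feed lone-pair density into the empty orbital on the carbene carbon, and that the carbene should therefore be moderately electrophilic. It reasoned that the main interaction would run from the filled pi orbital of the alkene into that empty orbital. The forecaster argued that the neighbouring carbonyl group pulls electron density out of the double bond, so the barrier should lie above that of an unactivated alkene. For the geometry, the forecaster pictured the carbene leaning toward the open, unsubstituted methylene end, where it thought the pi orbital has its larger coefficient. The contact to the methylene carbon was therefore expected to be the short one, and the contact to the substituted ring carbon was expected to be the long one. The forecaster judged that both new bonds would still be far from their final lengths at the saddle point, and that the transition state should come early on the path.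

The geometry of the optimised saddle point comes first. It is characterised by a single imaginary frequency of 231i cm-1, and the path runs in one stage. The contact to the methylene carbon appears as C3-C9 at 2.57 Å at the transition state. On this distance, the forecast of 2.20 Å for C3-C9 came out 0.37 Å too short. The contact to the ring carbon is found as C3-C4 at 2.14 Å. The forecast of 2.60 Å for C3-C4 came out 0.46 Å too long. At the far end of the path the cyclopropane ring has C3-C9 at 1.49 Å at the product end of the path and C3-C4 at 1.52 Å. In the motion across the saddle point, of the stretching of the two forming bonds in the imaginary mode, C3-C4 makes up 64%.

The electronic side of the approach can be followed through orbitals and charge. For the frontier orbitals of the separate partners, the gap from the HOMO of partner A to the LUMO of partner B at B3LYP-D3(BJ)/def2-SVP, 5.5 eV, is larger than the gap from the HOMO of partner B to the LUMO of partner A at B3LYP-D3(BJ)/def2-SVP, 3.8 eV. As to conventions, the bond orders are of Wiberg's kind, in the IAO basis and the charges are IAO charges, at B3LYP-D3(BJ)/def2-SVP. Between the two molecules, partner A has taken up 0.16 e of charge at the transition state. The alkene bond is weakened, with C9-C4 with a bond order of 1.55 at the transition state. For the two new contacts, the bond order of C3-C9 at the transition state, 0.34, and that of C3-C4, 0.31, are about the same. Against the product values, the two forming bonds have made 30% of their change in bond order on average at the transition state. Regarding the position of the saddle point on the path, the blind forecast that the transition state would be early holds: the saddle point is early.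

The energies remain. One convention applies: unless something else is named, an energy here is a free energy (harmonic, 1 M) at ωB97M-V/def2-TZVP on geometries from B3LYP-D3(BJ)/def2-SVP in the gas phase, and a barrier is counted from the complex of the two partners. Bending the partners into their shapes at the saddle point has a cost, and the electronic distortion energy of partner B at B3LYP-D3(BJ)/def2-SVP in the gas phase, 2.3 kcal/mol, is larger than that of partner A, 0.4 kcal/mol. Set against this cost is an electronic interaction energy of -7.7 kcal/mol between the two distorted partners at the transition state at B3LYP-D3(BJ)/def2-SVP in the gas phase. The whole addition comes with a -60.2 kcal/mol reaction energy in free energy (harmonic, 1 M) between the minima at the two ends of the path at ωB97M-V/def2-TZVP//B3LYP-D3(BJ)/def2-SVP in the gas phase. The climb to the saddle point is obtained as a 7.3 kcal/mol barrier in free energy (harmonic, 1 M) above the complex of the two partners at ωB97M-V/def2-TZVP//B3LYP-D3(BJ)/def2-SVP in the gas phase. For this quantity, the blind forecast of 12.0 kcal/mol for the barrier in free energy (harmonic, 1 M) above the complex of the two partners at ωB97M-V/def2-TZVP//B3LYP-D3(BJ)/def2-SVP in the gas phase came out 4.7 kcal/mol too high.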